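In `CC[C@H:9]([CH2:7]C(=O)C(F)(F)F)[O:4][C:6](SC)=[S:5]>>CC/[CH:9]=[CH:7]\C(=O)C(F)(F)F.CS[C:6](=[O:4])[SH:5]` I have to make H7-S5 and break H7-C7 and C9-O4. I read the atoms one by one. H7 sits on C7 and must end on S5, the sulfur doubly bonded to C6. O4 stays on C6 and parts from C9. So C7-C9 rises to a double bond. O4-C6 rises to a double bond as well, and C6-S5 drops to a single bond.

As drawn, from left to right, this step is a Chugaev elimination.

Now I fix the structures. The saddle point and the minima on both sides were optimised at B3LYP-D3(BJ)/def2-SVP. At the saddle point the reacting atoms form a ring of six atoms: H7, C7, C9, O4, C6 and S5. Every other level I use is a single point on those structures.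

Three things are open. How high is the barrier at each level? What reaction energy stands beside it? How far does each number lie from the one at the geometry's own level?

What follows is electronic energy at B3LYP-D3(BJ)/def2-SVP in the gas phase, with each barrier counted from the reactant at its lowest located minimum, wherever nothing else is named. I begin with the geometry's own level, where the calculation gives a barrier that comes to 33.5 kcal/mol in electronic energy above the reactant at its lowest located minimum at B3LYP-D3(BJ)/def2-SVP in the gas phase. For the two sides of the step I note a reaction energy that comes to 14.4 kcal/mol in electronic energy between the separate, relaxed molecules of the two sides at B3LYP-D3(BJ)/def2-SVP in the gas phase.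

I take B3LYP/6-31G(d) next. For this step I write down a barrier that comes to 35.2 kcal/mol in electronic energy above the reactant at its lowest located minimum at B3LYP/6-31G(d)//B3LYP-D3(BJ)/def2-SVP in the gas phase. Beside it I note a reaction energy that comes to 8.6 kcal/mol in electronic energy between the separate, relaxed molecules of the two sides at B3LYP/6-31G(d)//B3LYP-D3(BJ)/def2-SVP in the gas phase. Set against B3LYP-D3(BJ)/def2-SVP, B3LYP/6-31G(d)//B3LYP-D3(BJ)/def2-SVP raises the barrier, counted from the reactant at its lowest located minimum, by 1.7 kcal/mol; both barriers are in electronic energy in the gas phase.

Now ωB97X-D/def2-SVP. The step has a barrier that comes to 39.6 kcal/mol in electronic energy above the reactant at its lowest located minimum at ωB97X-D/def2-SVP//B3LYP-D3(BJ)/def2-SVP in the gas phase. Its two sides are separated by a reaction energy that comes to 15.9 kcal/mol in electronic energy between the separate, relaxed molecules of the two sides at ωB97X-D/def2-SVP//B3LYP-D3(BJ)/def2-SVP in the gas phase. Set against B3LYP-D3(BJ)/def2-SVP, ωB97X-D/def2-SVP//B3LYP-D3(BJ)/def2-SVP raises the barrier, counted from the reactant at its lowest located minimum, by 6.1 kcal/mol; both barriers are in electronic energy in the gas phase.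

I keep that name and change the basis set. I write down a barrier that comes to 37.3 kcal/mol in electronic energy above the reactant at its lowest located minimum at ωB97X-D/6-311+G(d,p)//B3LYP-D3(BJ)/def2-SVP in the gas phase. Beside it I note a reaction energy that comes to 11.5 kcal/mol in electronic energy between the separate, relaxed molecules of the two sides at ωB97X-D/6-311+G(d,p)//B3LYP-D3(BJ)/def2-SVP in the gas phase. Set against B3LYP-D3(BJ)/def2-SVP, ωB97X-D/6-311+G(d,p)//B3LYP-D3(BJ)/def2-SVP raises the barrier, counted from the reactant at its lowest located minimum, by 3.8 kcal/mol; both barriers are in electronic energy in the gas phase.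

One level remains, M06-2X/def2-TZVP. The same saddle point has a barrier that comes to 40.1 kcal/mol in electronic energy above the reactant at its lowest located minimum at M06-2X/def2-TZVP//B3LYP-D3(BJ)/def2-SVP in the gas phase. For the two sides I note a reaction energy that comes to 12.8 kcal/mol in electronic energy between the separate, relaxed molecules of the two sides at M06-2X/def2-TZVP//B3LYP-D3(BJ)/def2-SVP in the gas phase. Set against B3LYP-D3(BJ)/def2-SVP, M06-2X/def2-TZVP//B3LYP-D3(BJ)/def2-SVP raises the barrier, counted from the reactant at its lowest located minimum, by 6.6 kcal/mol; both barriers are in electronic energy in the gas phase.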